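`C1CC1[N+:5](=[CH2:7])[O-:1].CO/[CH:9]=[CH:8]/C#N`

Let us begin with the ring of five reacting atoms in which the bonds change at the saddle point, O1, N5, C7, C8 and C9, and write the step out on the board: `C1CC1[N+:5](=[CH2:7])[O-:1].CO/[CH:9]=[CH:8]/C#N>>CO[C@@H:9]1[O:1][N:5](C2CC2)[CH2:7][C@H:8]1C#N`. The step drawn here, read from left to right, is a 1,3-dipolar cycloaddition of a nitrone to an alkene.

We read the left side from the structures. N5 carries a positive formal charge, the cyclopropyl ring, O1 with its negative formal charge, and the methylene end C7. In the other molecule, C9 carries the methoxy group and C8 carries the cyano group. Two bonds form, C7-C8 and O1-C9. C7-N5 drops to a single bond, and C8-C9 drops to a single bond. The saddle point we are looking at is the endo one.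

We have the saddle point and the minima on both sides optimised at B3LYP-D3(BJ)/def2-SVP, and every other level is a single point on those geometries. How high is the barrier, and what reaction energy goes with it? How far do these numbers differ from level to level?

Here the level is B3LYP-D3(BJ)/def2-SVP in the gas phase, energies are told in electronic energy and a barrier is measured from the separated molecules, save where something else is named. We start from a barrier that comes to 4.5 kcal/mol in electronic energy above the separated molecules at B3LYP-D3(BJ)/def2-SVP in the gas phase. For the whole step we note a -29.6 kcal/mol reaction energy in electronic energy between the separate, relaxed molecules of the two sides at B3LYP-D3(BJ)/def2-SVP in the gas phase.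

Now we keep the basis set and take B3LYP/def2-SVP. The step has a barrier that comes to 12.7 kcal/mol in electronic energy above the separated molecules at B3LYP/def2-SVP//B3LYP-D3(BJ)/def2-SVP in the gas phase. The product side comes with a -23.3 kcal/mol reaction energy in electronic energy between the separate, relaxed molecules of the two sides at B3LYP/def2-SVP//B3LYP-D3(BJ)/def2-SVP in the gas phase. With B3LYP-D3(BJ)/def2-SVP as the reference, B3LYP/def2-SVP//B3LYP-D3(BJ)/def2-SVP gives a barrier, counted from the separated molecules, that is 8.2 kcal/mol higher, in electronic energy in the gas phase.

Next we change the basis set and go to B3LYP-D3(BJ)/def2-TZVP. Here the board carries a barrier that comes to 9.2 kcal/mol in electronic energy above the separated molecules at B3LYP-D3(BJ)/def2-TZVP//B3LYP-D3(BJ)/def2-SVP in the gas phase. Beside it we write a -23.7 kcal/mol reaction energy in electronic energy between the separate, relaxed molecules of the two sides at B3LYP-D3(BJ)/def2-TZVP//B3LYP-D3(BJ)/def2-SVP in the gas phase. With B3LYP-D3(BJ)/def2-SVP as the reference, B3LYP-D3(BJ)/def2-TZVP//B3LYP-D3(BJ)/def2-SVP gives a barrier, counted from the separated molecules, that is 4.7 kcal/mol higher, in electronic energy in the gas phase.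

Then we turn to M06-2X/6-311+G(d,p). The calculation gives a barrier that comes to 7.1 kcal/mol in electronic energy above the separated molecules at M06-2X/6-311+G(d,p)//B3LYP-D3(BJ)/def2-SVP in the gas phase. The product side comes with a -35.7 kcal/mol reaction energy in electronic energy between the separate, relaxed molecules of the two sides at M06-2X/6-311+G(d,p)//B3LYP-D3(BJ)/def2-SVP in the gas phase. With B3LYP-D3(BJ)/def2-SVP as the reference, M06-2X/6-311+G(d,p)//B3LYP-D3(BJ)/def2-SVP gives a barrier, counted from the separated molecules, that is 2.6 kcal/mol higher, in electronic energy in the gas phase.

The remaining name on our list is ωB97M-V/def2-TZVP. The step now has a barrier that comes to 8.4 kcal/mol in electronic energy above the separated molecules at ωB97M-V/def2-TZVP//B3LYP-D3(BJ)/def2-SVP in the gas phase. For the two sides we note a -35.8 kcal/mol reaction energy in electronic energy between the separate, relaxed molecules of the two sides at ωB97M-V/def2-TZVP//B3LYP-D3(BJ)/def2-SVP in the gas phase. With B3LYP-D3(BJ)/def2-SVP as the reference, ωB97M-V/def2-TZVP//B3LYP-D3(BJ)/def2-SVP gives a barrier, counted from the separated molecules, that is 3.9 kcal/mol higher, in electronic energy in the gas phase.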